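`COc1cccc([SiH2:6][N:1](C)[C:3](C)=[O:7])c1`

Si6 carries two hydrogens and a benzene ring with a methoxy group, and its remaining bond goes to N1. N1 also bears a methyl group and the carbonyl carbon C3. C3 holds a second methyl group and a double bond to O7, which puts O7 on the carbon next to N1. The step as drawn is `COc1cccc([SiH2:6][N:1](C)[C:3](C)=[O:7])c1>>COc1cccc([SiH2:6][O:7]/[C:3](C)=[N:1]/C)c1`.

The step drawn here, read from left to right, is a 1,3-shift of a silyl group from nitrogen to oxygen.

Reading the two sides against each other, Si6-O7 forms and Si6-N1 breaks, while N1-C3 rises to a double bond and C3-O7 drops to a single bond.

The forecaster pictured a cyclic transition state with silicon bound briefly to both N1 and O7. The forecaster reasoned that the tight ring would cost energy and that the amide would lose part of its stabilisation on the way there. The forecaster judged that twisting the nitrogen substituents would add to that cost. The forecaster thought that hypervalent silicon would pay part of it back. For the two ends of the step, the forecaster reasoned that silicon would bind oxygen more strongly than nitrogen. The forecaster assumed that the imidate would only partly recover the stabilisation of the amide. The forecaster concluded that the imidate would still end up below the amide.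

One convention comes before any figures: unless something else is named, an energy here is an electronic energy at ωB97M-V/def2-TZVP on geometries from B3LYP-D3(BJ)/def2-SVP in the gas phase and a barrier is counted from the reactant at its lowest located minimum.

For the climb itself, the calculation finds a barrier of 12.8 kcal/mol above the reactant at its lowest located minimum, in electronic energy at ωB97M-V/def2-TZVP//B3LYP-D3(BJ)/def2-SVP in the gas phase. As for its height, the blind forecast of 22.0 kcal/mol for the barrier in electronic energy above the reactant at its lowest located minimum at ωB97M-V/def2-TZVP//B3LYP-D3(BJ)/def2-SVP in the gas phase came out 9.2 kcal/mol too high.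

The next thing to try is to keep the structures and change the method. On the geometries optimised at B3LYP-D3(BJ)/def2-SVP, the saddle point's and those of the minima on both sides, the barrier in electronic energy above the reactant at its lowest located minimum in the gas phase comes to 15.5 kcal/mol at B3LYP-D3(BJ)/def2-SVP, 14.6 kcal/mol at B3LYP-D3(BJ)/def2-TZVP, 14.1 kcal/mol at M06-2X/6-31G(d), 14.1 kcal/mol at M06-2X/def2-TZVP and 12.8 kcal/mol at ωB97M-V/def2-TZVP. Staying with the same functional, from B3LYP-D3(BJ)/def2-SVP to B3LYP-D3(BJ)/def2-TZVP//B3LYP-D3(BJ)/def2-SVP the barrier, counted from the reactant at its lowest located minimum, moves by 0.9 kcal/mol: the two values count as about the same; both barriers are in electronic energy in the gas phase. A change of functional comes next: from B3LYP-D3(BJ)/def2-SVP to M06-2X/6-31G(d)//B3LYP-D3(BJ)/def2-SVP the barrier, counted from the reactant at its lowest located minimum, falls by 1.4 kcal/mol; both barriers are in electronic energy in the gas phase. The last comparison of methods pairs the starting level with the other basis set: from B3LYP-D3(BJ)/def2-SVP to M06-2X/def2-TZVP//B3LYP-D3(BJ)/def2-SVP the barrier, counted from the reactant at its lowest located minimum, falls by 1.4 kcal/mol; both barriers are in electronic energy in the gas phase.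

Then comes the medium around the molecule. At B3LYP-D3(BJ)/def2-SVP, in electronic energy, a conductor-like polarizable continuum model of toluene in place of the gas phase moves the barrier, counted from the reactant at its lowest located minimum, by 0.5 kcal/mol: the two values count as about the same. Alongside it, at B3LYP-D3(BJ)/def2-SVP, in electronic energy, the SMD (solvation model based on density) continuum model of toluene in place of the gas phase moves the barrier, counted from the reactant at its lowest located minimum, by 0.6 kcal/mol: the two values count as about the same. A change of solvent brings the last shift: at B3LYP-D3(BJ)/def2-SVP, in electronic energy, the SMD (solvation model based on density) continuum model of acetonitrile in place of the gas phase lowers the barrier, counted from the reactant at its lowest located minimum, by 1.5 kcal/mol.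

That leaves where the step leads. The step shows a reaction energy that comes to 5.4 kcal/mol between the minima at the two ends of the path, in electronic energy at B3LYP-D3(BJ)/def2-SVP in the gas phase. The step also shows a reaction energy that comes to 3.7 kcal/mol between the minima at the two ends of the path, in electronic energy at ωB97M-V/def2-TZVP//B3LYP-D3(BJ)/def2-SVP in the gas phase. The imidate has a reaction energy that comes to 4.5 kcal/mol between the reactant and the product, each at its lowest located minimum, in electronic energy at ωB97M-V/def2-TZVP//B3LYP-D3(BJ)/def2-SVP in the gas phase. The blind forecast of -4.0 kcal/mol for the reaction energy in electronic energy between the reactant and the product, each at its lowest located minimum at ωB97M-V/def2-TZVP//B3LYP-D3(BJ)/def2-SVP in the gas phase came out 8.5 kcal/mol too low.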